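`[c:7]1(C)ccc(c(C)[c:5]1[NH:2][C:6](c1ccc([o:4]1)-c1cc(ccc1Cl)Cl)=[O:3])S(=O)(=O)C`

A: The part that moves is the bond C6-N2, which joins a carbonyl carbon to its nitrogen. Here is the whole molecule: `[c:7]1(C)ccc(c(C)[c:5]1[NH:2][C:6](c1ccc([o:4]1)-c1cc(ccc1Cl)Cl)=[O:3])S(=O)(=O)C`

B: The step is a rotation around the bond from carbon to nitrogen in an N-aryl amide.

A: Let us read the groups on each end of that bond. C6 carries O3 and a furan ring whose ring oxygen is O4, and the other carbon beside O4 bears a dichlorophenyl group.

B: The origin of both geometries and energies is OrbMol v2, which is a neural network potential. At the other end, N2 carries H2 and C5 of a benzene ring. Both carbons beside C5 hold methyl groups, C7 being one of them, and a methylsulfonyl group sits on the ring carbon next to the other methyl-bearing carbon.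

A: The drawing leaves several things open. Which group lies on the side of O3, and does it stay there? How do the dihedral angles run?

B: C5 and H2 trade places: C5 is on the side of O3 at the start, H2 at the end. The dihedral angle O3-C6-N2-H2 passes from about -170° through 56° at the transition state to about 0°. At the start the dihedral angle O3-C6-N2-C5 is about -10°, at the saddle point -72°, at the end about -150°. At the saddle point C5 and H2 straddle the carbonyl plane and lean toward O3.

A: Does the bond stretch on the way, and does the nitrogen stay flat?

B: At the start C6-N2 is 1.37 Å, at the saddle point 1.44 Å, at the end 1.38 Å. C6-O3 runs from 1.22 Å through 1.20 Å at the transition state to 1.22 Å. The sum of the three bond angles at N2 moves from 358° through about 340° at the saddle to 353°.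

A: Does the benzene ring hold still while the amide turns?

B: C5-N2 turns as well on the way. The departure from flat about C5-N2 is about 65° at the start, about 35° at the saddle point and about 75° at the end.

A: Does H2 keep near the furan oxygen throughout?

B: The distance H2···O4 is 2.2 Å at the start, 3.4 Å at the saddle point and 3.8 Å at the end.

A: Now the energies. How high is the barrier?

B: The scale is gas-phase electronic energy, from the first minimum, unless noted. The step takes a climb of 18.7 kcal/mol in electronic energy to the saddle point and a free energy barrier of 19.2 kcal/mol at 298 K and one atmosphere (low modes after Grimme). The path began from a single initial conformer.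

A: Where does the step finish on that scale?

B: The end lies 2.1 kcal/mol above the start in electronic energy. The free energy of the step at 298 K comes to 2.1 kcal/mol. The end faces a return barrier of 16.6 kcal/mol in electronic energy.

A: What stands behind all these numbers?

B: OrbMol v2 mimics ωB97M-V in def2-TZVPD.

A: Is there another way round for this bond?

B: Just one of the two ways over the top was followed.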